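The case under discussion is drawn as `FC(F)(F)c1cccc([CH2:3][OH:6])c1.C[C:1](CF)=[O:7]>>FC(F)(F)c1cccc([CH:3]=[O:6])c1.C[C@@H:1](CF)[OH:7]`. On the left, C3 is a methylene carbon that carries the hydroxyl oxygen O6 and a benzene ring, and that ring bears a trifluoromethyl group in the meta position. In the partner, `C[C:1](=[O:7])CF`, C1 is the carbonyl carbon of a ketone: it carries a methyl group and a fluoromethyl group, and O7 is its carbonyl oxygen. Across the arrow, the bonds H3-C3 and O6-H6 break, and the bonds H3-C1 and H6-O7 form. C3-O6 rises to a double bond, and C1-O7 drops to a single bond. The products are the aldehyde `O=Cc1cccc(C(F)(F)F)c1` and the alcohol `C[C@H](O)CF`.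

As drawn, from left to right, this step is an uncatalysed transfer of two hydrogens from an alcohol to a carbonyl group.

How high is the saddle point of this transfer? How much does that height depend on the level at which the energy is evaluated, and how much on the medium? And where does the step end? One saddle point can be quoted as several different numbers, all of them correct, and each number has meaning only with its setting named.

The setting, unless another is named: electronic energy, ωB97M-V/def2-TZVP//B3LYP-D3(BJ)/def2-SVP, the gas phase, with a barrier measured from the separated molecules. The calculation gives this saddle point a barrier that comes to 26.9 kcal/mol above the separated molecules, in electronic energy at ωB97M-V/def2-TZVP//B3LYP-D3(BJ)/def2-SVP in the gas phase.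

In what comes next the structures stay as they are, and only the evaluation of the energy changes. Four other levels stand beside that figure, and one set of structures, the saddle point and the minima on both sides as optimised at B3LYP-D3(BJ)/def2-SVP, gives a barrier in electronic energy above the separated molecules in the gas phase of 17.2 kcal/mol at B3LYP-D3(BJ)/def2-SVP, 20.1 kcal/mol at B3LYP-D3(BJ)/6-31G(d), 25.8 kcal/mol at M06-2X/6-311+G(d,p), 19.6 kcal/mol at PBE0-D3(BJ)/def2-TZVP and 26.9 kcal/mol at ωB97M-V/def2-TZVP. Each can also be set against the geometry's own level. On that reference, from B3LYP-D3(BJ)/def2-SVP to B3LYP-D3(BJ)/6-31G(d)//B3LYP-D3(BJ)/def2-SVP the barrier, counted from the separated molecules, rises by 2.9 kcal/mol; both barriers are in electronic energy in the gas phase. On the same reference, from B3LYP-D3(BJ)/def2-SVP to PBE0-D3(BJ)/def2-TZVP//B3LYP-D3(BJ)/def2-SVP the barrier, counted from the separated molecules, rises by 2.4 kcal/mol; both barriers are in electronic energy in the gas phase. The third comparison runs the same way: from B3LYP-D3(BJ)/def2-SVP to M06-2X/6-311+G(d,p)//B3LYP-D3(BJ)/def2-SVP the barrier, counted from the separated molecules, rises by 8.6 kcal/mol; both barriers are in electronic energy in the gas phase.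

The medium comes last. Two continuum models were applied to each of two solvents. For the first solvent, the barrier, counted from the separated molecules, rises by 3.1 kcal/mol on the way from the gas phase into a conductor-like polarizable continuum model of acetonitrile, at B3LYP-D3(BJ)/def2-SVP, in electronic energy, and the barrier, counted from the separated molecules, rises by 2.5 kcal/mol on the way from the gas phase into the SMD (solvation model based on density) continuum model of acetonitrile, at B3LYP-D3(BJ)/def2-SVP, in electronic energy. For the second solvent, the barrier, counted from the separated molecules, rises by 1.7 kcal/mol on the way from the gas phase into a conductor-like polarizable continuum model of toluene, at B3LYP-D3(BJ)/def2-SVP, in electronic energy, and the barrier, counted from the separated molecules, rises by 1.6 kcal/mol on the way from the gas phase into the SMD (solvation model based on density) continuum model of toluene, at B3LYP-D3(BJ)/def2-SVP, in electronic energy.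

There remains the end of the path, where the aldehyde and the alcohol stand. This path has a 0.1 kcal/mol reaction energy between the minima at the two ends of the path, in electronic energy at B3LYP-D3(BJ)/def2-SVP in the gas phase. It also has a 1.4 kcal/mol reaction energy between the minima at the two ends of the path, in electronic energy at ωB97M-V/def2-TZVP//B3LYP-D3(BJ)/def2-SVP in the gas phase.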